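A: Start with the drawing, `OO/[N:9]=[CH:5]\O`. C5 carries H5 and a hydroxyl group and is doubly bonded to N9. N9 carries the hydroperoxy group and has no hydrogen of its own.

B: And the product?

A: `[H]/[O+]=[C-:5]\[NH:9]OO`. The former H5 now sits on N9, which keeps its hydroperoxy group. C5 is drawn with a negative formal charge, next to an oxygen with a positive one that still holds its hydrogen.

B: So C5-H5 breaks and N9-H5 forms, and the two heavy atoms are direct neighbours. The hydrogen moves from one atom to the adjacent one. How high is the saddle point for that, and how does the number depend on the level at which it is evaluated?

A: A word on the procedure. The saddle point and the minima on both sides were optimised once; every other level is a single point on those geometries. As for the convention, what follows is electronic energy at B3LYP-D3(BJ)/def2-SVP in the gas phase wherever nothing else is named, with each barrier counted from the minimum at the reactant end of the path.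

B: Then the geometry's own level to begin with.

A: For the hydrogen shift the calculation finds a barrier in electronic energy above the minimum at the reactant end of the path at B3LYP-D3(BJ)/def2-SVP in the gas phase that comes to 72.8 kcal/mol.

B: And where does the product minimum lie?

A: The step comes with a 33.6 kcal/mol reaction energy in electronic energy between the minima at the two ends of the path at B3LYP-D3(BJ)/def2-SVP in the gas phase.

B: Next in line by name is the same level with the dispersion term taken out. What does that leave?

A: The single points yield a barrier in electronic energy above the minimum at the reactant end of the path at B3LYP/def2-SVP//B3LYP-D3(BJ)/def2-SVP in the gas phase that comes to 72.7 kcal/mol. To state the difference, at B3LYP-D3(BJ)/def2-SVP, in electronic energy, the D3(BJ) dispersion term moves the barrier, counted from the minimum at the reactant end of the path, by 0.1 kcal/mol, which counts as about the same.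

B: The reaction energy there?

A: It appears as a 33.3 kcal/mol reaction energy in electronic energy between the minima at the two ends of the path at B3LYP/def2-SVP//B3LYP-D3(BJ)/def2-SVP in the gas phase.

B: The remaining level changes both the functional and the basis set. What is the barrier?

A: Here the result is a barrier in electronic energy above the minimum at the reactant end of the path at M06-2X/def2-TZVP//B3LYP-D3(BJ)/def2-SVP in the gas phase that comes to 71.2 kcal/mol.

B: And the two ends of the path?

A: Between them stands a 28.2 kcal/mol reaction energy in electronic energy between the minima at the two ends of the path at M06-2X/def2-TZVP//B3LYP-D3(BJ)/def2-SVP in the gas phase.

B: Which way is the barrier shifted against the geometry's own level, and by how much?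

A: For this saddle point, in electronic energy in the gas phase, the change from B3LYP-D3(BJ)/def2-SVP to M06-2X/def2-TZVP//B3LYP-D3(BJ)/def2-SVP lowers the barrier, counted from the minimum at the reactant end of the path, by 1.6 kcal/mol.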